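In the step `C[C:7]1=[CH:9][C@@H:1]2[N:11]=[N:4][C@@:6]1(CO)[N:10]=[N:5]2>>C[c:7]1[c:6](CO)[n:4][n:11][cH:1][cH:9]1.[N:5]#[N:10]`, the bonds that have to break are C6-N10 and N5-C1. No pair of atoms that is unbonded in the reactant becomes bonded in the products. The reactant is a bicycle with bridgeheads C1 and C6, joined by three bridges: the carbon pair C7 and C9, the nitrogen pair N4 and N11, and the nitrogen pair N5 and N10. The methyl group stands on C7, and the hydroxymethyl group stands on the bridgehead C6. When the two bonds to the third bridge are gone, N5 and N10 leave as dinitrogen, and C1, C9, C7, C6, N4 and N11 remain as a six-membered ring. As drawn, from left to right, this step is a retro-Diels-Alder loss of dinitrogen from the bicyclic adduct of an azine and an alkyne.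

How high is the saddle point of this step, and how far does that number differ from level to level? And how far does the energy of the whole step differ? The saddle point and the minima on both sides were optimised at B3LYP-D3(BJ)/def2-SVP, and every other level here is a single point on those geometries. Unless the sentence names something else, read every energy as electronic energy at B3LYP-D3(BJ)/def2-SVP in the gas phase and every barrier as measured from the reactant at its lowest located minimum.

For the saddle point, the optimised structures give a 1.5 kcal/mol barrier at B3LYP-D3(BJ)/def2-SVP in the gas phase, in electronic energy, above the reactant at its lowest located minimum. A single point that leaves out the dispersion term yields a 1.4 kcal/mol barrier at B3LYP/def2-SVP//B3LYP-D3(BJ)/def2-SVP in the gas phase, in electronic energy, above the reactant at its lowest located minimum. Keeping the dispersion term and taking the second basis set, the calculation arrives at a 0.9 kcal/mol barrier at B3LYP-D3(BJ)/def2-TZVP//B3LYP-D3(BJ)/def2-SVP in the gas phase, in electronic energy, above the reactant at its lowest located minimum. A change of method on that basis set returns a 2.1 kcal/mol barrier at M06-2X/def2-TZVP//B3LYP-D3(BJ)/def2-SVP in the gas phase, in electronic energy, above the reactant at its lowest located minimum. The next single point supplies a 2.5 kcal/mol barrier at PBE0-D3(BJ)/def2-TZVP//B3LYP-D3(BJ)/def2-SVP in the gas phase, in electronic energy, above the reactant at its lowest located minimum. The series closes with a 3.1 kcal/mol barrier at ωB97X-D/def2-SVP//B3LYP-D3(BJ)/def2-SVP in the gas phase, in electronic energy, above the reactant at its lowest located minimum.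

What of the step as a whole, from the bicyclic reactant to the six-membered ring and dinitrogen? The optimised minima give a -57.7 kcal/mol reaction energy at B3LYP-D3(BJ)/def2-SVP in the gas phase, in electronic energy, between the separate, relaxed molecules of the two sides. Leaving out the dispersion term, the calculation on those geometries comes to a -63.0 kcal/mol reaction energy at B3LYP/def2-SVP//B3LYP-D3(BJ)/def2-SVP in the gas phase, in electronic energy, between the separate, relaxed molecules of the two sides. The second basis set yields a -63.1 kcal/mol reaction energy at B3LYP-D3(BJ)/def2-TZVP//B3LYP-D3(BJ)/def2-SVP in the gas phase, in electronic energy, between the separate, relaxed molecules of the two sides. The remaining single points supply a -62.1 kcal/mol reaction energy at M06-2X/def2-TZVP//B3LYP-D3(BJ)/def2-SVP in the gas phase, in electronic energy, between the separate, relaxed molecules of the two sides, then a -53.3 kcal/mol reaction energy at PBE0-D3(BJ)/def2-TZVP//B3LYP-D3(BJ)/def2-SVP in the gas phase, in electronic energy, between the separate, relaxed molecules of the two sides, and then a -57.5 kcal/mol reaction energy at ωB97X-D/def2-SVP//B3LYP-D3(BJ)/def2-SVP in the gas phase, in electronic energy, between the separate, relaxed molecules of the two sides.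

How far, then, does each barrier stand from the one at the level of the geometry? For the dispersion term alone, at B3LYP-D3(BJ)/def2-SVP, in electronic energy, the D3(BJ) dispersion term moves the barrier, counted from the reactant at its lowest located minimum, by 0.1 kcal/mol: the two values count as about the same. With the second basis set, from B3LYP-D3(BJ)/def2-SVP to B3LYP-D3(BJ)/def2-TZVP//B3LYP-D3(BJ)/def2-SVP the barrier, counted from the reactant at its lowest located minimum, moves by 0.6 kcal/mol: the two values count as about the same; both barriers are in electronic energy in the gas phase. Turning to the next single point, from B3LYP-D3(BJ)/def2-SVP to M06-2X/def2-TZVP//B3LYP-D3(BJ)/def2-SVP the barrier, counted from the reactant at its lowest located minimum, moves by 0.6 kcal/mol: the two values count as about the same; both barriers are in electronic energy in the gas phase. In the same way, from B3LYP-D3(BJ)/def2-SVP to PBE0-D3(BJ)/def2-TZVP//B3LYP-D3(BJ)/def2-SVP the barrier, counted from the reactant at its lowest located minimum, moves by 1.0 kcal/mol: the two values count as about the same; both barriers are in electronic energy in the gas phase. Finally, from B3LYP-D3(BJ)/def2-SVP to ωB97X-D/def2-SVP//B3LYP-D3(BJ)/def2-SVP the barrier, counted from the reactant at its lowest located minimum, rises by 1.6 kcal/mol; both barriers are in electronic energy in the gas phase.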